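`CC[C@@:4]1(F)[CH:7]=[CH:5][C:2]1=O`

C2-C4 is the bond that breaks. In the same step C2-C5 rises to a double bond, C7-C4 rises to a double bond, and C5-C7 drops to a single bond. For the ethyl member the whole change is written `CC[C@@:4]1(F)[CH:7]=[CH:5][C:2]1=O>>CC/[C:4](F)=[CH:7]/[CH:5]=[C:2]=O`, and for the 2-furyl member `O=[C:2]1[CH:5]=[CH:7][C@@:4]1(F)c1ccco1>>O=[C:2]=[CH:5]/[CH:7]=[C:4](\F)c1ccco1`. Each reactant is a four-membered ring with a ketone carbonyl, a ring double bond and one carbon that carries fluorine and a second substituent; each product is an open chain that ends in a ketene.

The two reactions differ in that second substituent and in nothing else: `CC[C@@:4]1(F)[CH:7]=[CH:5][C:2]1=O` has an ethyl group on C4, and `O=[C:2]1[CH:5]=[CH:7][C@@:4]1(F)c1ccco1` has a 2-furyl group on the same atom. C4 is one end of the breaking bond C2-C4. The varied group therefore sits directly on an atom that loses a bond, while C2, C5 and C7 carry the same substituents in both members.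

Does the group on C4 alter the barrier, and in which direction? How long is C2-C4 at each transition state, and how much of its change in bond order has it made there? Where does each step end?

The energies come first. Unless something else is named, an energy here is an electronic energy at ωB97M-V/def2-TZVP on geometries from B3LYP-D3(BJ)/def2-SVP in the gas phase, and a barrier is counted from the minimum at the reactant end of the path. In the calculation, from the ethyl member to the 2-furyl member the barrier in electronic energy above the minimum at the reactant end of the path at ωB97M-V/def2-TZVP//B3LYP-D3(BJ)/def2-SVP in the gas phase goes down by 5.0 kcal/mol, from 37.5 kcal/mol to 32.5 kcal/mol.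

The next place to look is the transition state of each member, and the bond to look at there is C2-C4, which carries the varied group at its C4 end. For the analysis of that bond, bond orders are Wiberg bond orders in the IAO basis, at B3LYP-D3(BJ)/def2-SVP. The two members are about the same in the C2-C4 distance and the share of its change in bond order that C2-C4 has made, all at the transition state.

Then comes the end of the path, the open chain with its ketene: in the calculation, the reaction energy in electronic energy between the minima at the two ends of the path at ωB97M-V/def2-TZVP//B3LYP-D3(BJ)/def2-SVP in the gas phase for the 2-furyl member, -8.6 kcal/mol, is lower than that for the ethyl member, -5.0 kcal/mol.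

A second pair of barriers comes from the method used for the geometries: the ethyl member has a barrier of 33.7 kcal/mol in electronic energy above the minimum at the reactant end of the path at B3LYP-D3(BJ)/def2-SVP in the gas phase for the ethyl member, and the 2-furyl member has a barrier of 26.5 kcal/mol in electronic energy above the minimum at the reactant end of the path at B3LYP-D3(BJ)/def2-SVP in the gas phase for the 2-furyl member.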